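A: The bonds to make and break come straight from the drawing: `c1c2c(oc(=O)c(c2O)C(CC(=O)c2c(OC[CH:2]=[CH2:5])[c:9]c(OC)cc2)c2c(c3ccccc3oc2=O)O)ccc1>>C(=O)(CC(c1c(oc2ccccc2c1O)=O)c1c(O)c2c(cccc2)oc1=O)c1ccc(OC)[c:9]2[C@H:2]([CH2:5])COc21`. C2-C9 forms, and C5-C2 becomes single.

B: And which bond breaks?

A: As drawn, none does. The step is a closure of a five-membered ring by an aryl radical at an allyl group.

B: What sits on the reacting atoms?

A: C9 is the ring carbon that carries the radical. One of its ring neighbours bears the methoxy group, and the other bears the ether oxygen of the allyl group. C2 carries one hydrogen and the methylene that links it to that oxygen. C5 is the terminal methylene. In the product C5 bears the unpaired electron and C2 is a stereocentre.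

B: Where does the ketone chain stand?

A: On the ring carbon next to the ether carbon, two ring bonds from C9.

B: How far apart are C2 and C9 in the transition structure, and what is C5-C2 there?

A: The transition state has C2-C9 at 2.38 Å in the transition state and a C5-C2 distance of 1.34 Å at the saddle point.

B: And on either side of it?

A: The reactant has C5-C2 of length 1.32 Å at the path's reactant end. The product has C2-C9 at 1.52 Å at the path's end and a C5-C2 distance of 1.48 Å at the path's end.

B: Now the energies. How large is the barrier?

A: Behind both energies and geometries stands OrbMol v2 (a neural network potential). In what follows, the scale is gas-phase free energy (298 K, 1 atm, low modes after Grimme), from the minimum at the start of the path. This step has a barrier of 1.7 kcal/mol. The path was followed from one initial conformer.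

B: And where does the step finish?

A: The calculation puts it at a reaction energy of -36.5 kcal/mol between the two end minima. The potential was fitted to ωB97M-V in def2-TZVPD.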